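How far along its path does the saddle point of the step below lie, and where does that place the step among the steps of its class?

The path begins at the reactant `C[C@H]1C(=O)CC=C1C[Si](C)(C)C`, before any bond has started to change. The reaction as drawn is `C[Si](C)(C)C[C:1]1=[CH:7][CH2:3][C:6](=[O:8])[C@@H:4]1C>>C[Si](C)(C)C/[C:1](=[CH:4]/C)[CH:7]=[CH2:3].[C-:6]#[O+:8]`.

The step drawn here, read from left to right, is a cheletropic loss of carbon monoxide from a cyclic ketone to a diene.

The reactant is a five-membered ring ketone with one carbon-carbon double bond in the ring. Going round that ring from the carbonyl carbon C6, the next atom is C3, a methylene carbon with two hydrogens. C3 is bonded to C7, which carries one hydrogen, and C7 is joined by the double bond to C1. C1 is bonded to C4, and C4 closes the ring back to C6. The carbonyl oxygen O8 stands on C6, and C6 carries no other group. C4 carries one hydrogen and a methyl group and is a stereocentre in the reactant. C1 carries a trimethylsilylmethyl group, so the silicon stands two bonds from C1.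

Two bonds break, C4-C6 and C3-C6, and none forms as drawn. Both broken bonds are those of the carbonyl carbon to its ring neighbours, so C6 and O8 leave the ring as one unit, carbon monoxide `[C-:6]#[O+:8]`. C6-O8, a double bond in the ketone, is drawn as a triple bond in that molecule, with a formal negative charge on C6 and a formal positive charge on O8.

In the remaining four carbons, C4-C1 rises to a double bond and C7-C3 rises to a double bond, while C1-C7 drops to a single bond. The product chain is the diene `[CH2:3]=[CH:7]/[C:1](=[CH:4]\C)C[Si](C)(C)C`, and its atoms run C3, C7, C1, C4. C3 is its methylene end and C7 keeps its hydrogen. C1 keeps the trimethylsilylmethyl group, and C4 keeps its hydrogen and its methyl group, now as a carbon of a double bond.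

How far a bond has come means the share that it has made of its change in Wiberg bond order between the path's two ends; energies are electronic, at B3LYP-D3(BJ)/def2-SVP, in the gas phase, counted from the minimum at the reactant end of the path. The barrier comes to 56.0 kcal/mol, the reaction energy to +29.1 kcal/mol. The saddle point has C4-C6 at 2.07 Å (bond order 0.43) and C3-C6 at 2.21 Å (bond order 0.36). At the saddle point the two breaking bonds have come 59% of their way on the mean; its class, 333 steps computed alike, has a median of 58%, with eight of ten from 56% to 60%: this step lies at the upper edge of that span, within a point of its end. Halved at the median of their reaction energies, +28.4 kcal/mol, these steps show a median of 57% at the saddle points of the less uphill half and of 58% in the other half: within a point of each other: in this class the two halves do not part; this step is of the more uphill half. The 87 classes computed alike, cut in three by their median reaction energies: in the most downhill third (-107.9 kcal/mol to -31.5 kcal/mol) the classes' saddle points lie at a median of 27%, in the middle third at 39%, in the third at the uphill end (-9.5 kcal/mol to +39.7 kcal/mol) at 51%; this step's class, at +28.4 kcal/mol, is of the last third; for related steps textbooks know this direction, the more downhill the earlier the saddle point, as the Hammond postulate. Eight of ten or more of the steps of this step's class keep within 2 points of its median; allow for as much on a next step of the class.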